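Exam question: follow the reaction `CC(C)/[CH:2]=[S+:5]/[O-:9].CCOC(=O)C[C:8]#[CH:6]>>CCOC(=O)C[C:8]1=[CH:6][C@@H:2](C(C)C)[S:5][O:9]1` along its path and say how high its barrier is, where its transition state lies and in what sequence its new bonds arise.

The five atoms C2, S5, O9, C8 and C6 make up the ring in which the bonds change. In the sulfine `CC(C)/[CH:2]=[S+:5]/[O-:9]`, C2 carries a hydrogen and the isopropyl group and is double-bonded to S5; S5 also bears O9, with the formal positive charge on S5 and the formal negative charge on O9. In the alkyne `[CH:6]#[C:8]CC(=O)OCC`, C6 is the terminal carbon with its hydrogen, C8 is triple-bonded to C6, and C8 bears a methylene group joined to the ethyl ester group. The product `CCOC(=O)C[C:8]1=[CH:6][C@@H:2](C(C)C)[S:5][O:9]1` holds the same five atoms as a ring: S5 is singly bonded to C2 and to O9, C2 is joined to C6, O9 to C8, and C6 and C8 share a double bond. C2 keeps its isopropyl group, and C8 keeps the methylene group with the ester.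

As drawn, from left to right, this step is a 1,3-dipolar cycloaddition of a sulfine (a thiocarbonyl oxide) to an alkyne. By bond order is meant the Wiberg bond order in the IAO basis. Two bonds form, C2-C6 and O9-C8. C2-S5 drops to a single bond, and C6-C8 drops to a double bond.

Now the path, from the reactant end to the product end. Barriers are counted from the complex of the two partners; unless something else is named they are given in electronic energy, in the gas phase, at B3LYP-D3(BJ)/def2-SVP. Where does the transition state lie? The transition state comes at 35% of the stretch of the path in which the bonds change. The bonds to watch are C2-C6 and O9-C8. 35% into the stretch of the path in which the bonds change, the electronic energy at B3LYP-D3(BJ)/def2-SVP in the gas phase stands at 19.7 kcal/mol above the complex of the two partners; C2-C6 is 2.11 Å long (bond order 0.39), O9-C8 is 2.31 Å long (0.24).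

How high is the barrier to forming C2-C6 and O9-C8? The calculation gives a 19.7 kcal/mol barrier in electronic energy above the complex of the two partners at B3LYP-D3(BJ)/def2-SVP in the gas phase. Beside it stands a 25.8 kcal/mol barrier in electronic energy above the complex of the two partners at ωB97M-V/def2-TZVP//B3LYP-D3(BJ)/def2-SVP in the gas phase.

How far have C2-C6 and O9-C8 come at the transition state? The two forming bonds have made 30% of their change in bond order at the transition state, on average: by that measure (under 40% early, over 60% late) it is early; where it lies on the way, in per cent of the stretch, is another measure. Which of C2-C6 and O9-C8 has come further there? At the transition state, O9-C8 is less advanced than C2-C6.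

Do C2-C6 and O9-C8 change together or one after the other? Along the path O9-C8 lags behind C2-C6. C2-C6 reaches half of its change at 42% of the stretch of the path in which the bonds change, and O9-C8 reaches half of its change at 59% of that stretch. The path has a single stage.

C2-C6 and O9-C8 are the bonds to read once more. 97% into the stretch of the path in which the bonds change, the electronic energy at B3LYP-D3(BJ)/def2-SVP in the gas phase stands at 38.5 kcal/mol below the complex of the two partners; C2-C6 is 1.56 Å long (bond order 0.99), O9-C8 is 1.47 Å long (0.96). The point at 97% of that stretch is not the path's end: its energy stands 18.8 kcal/mol above the minimum at the product end of the path. The step has a reaction energy in electronic energy between the minima at the two ends of the path at B3LYP-D3(BJ)/def2-SVP in the gas phase that comes to -57.3 kcal/mol. Oxidised sulfur needs a larger basis than def2-SVP. On the same geometries the more reliable ωB97M-V/def2-TZVP gives this step a reaction energy of -49.4 kcal/mol.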